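Two bonds have to be made in `O=C1CC[N+:6](=[CH2:7])[N-:4]1.C/[CH:8]=[CH:9]\OC(F)(F)F>>C[C@@H:8]1[N:4]2C(=O)CC[N:6]2[CH2:7][C@@H:9]1OC(F)(F)F`: C7-C9 and N4-C8. As drawn, from left to right, this step is a 1,3-dipolar cycloaddition of an azomethine imine to an alkene.

How many molecules stand on each side? Two on the left, one on the right. What are you looking at on the left? The azomethine imine `[CH2:7]=[N+:6]1CCC(=O)[N-:4]1` is a five-membered ring that holds a carbonyl group, two methylene groups and two adjacent nitrogens, with a methylene end outside the ring. The charges in the drawing sit on the nitrogens: N6 carries the plus charge and the double bond to C7, and N4 carries the minus charge and the bond to the carbonyl carbon. Its partner, `C/[CH:8]=[CH:9]\OC(F)(F)F`, is an open-chain alkene, drawn with its two substituents cis. C8, the alkene carbon that takes N4, bears a methyl group, and C9, the one that takes C7, bears a trifluoromethoxy group.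

And what has to be broken? Is any bond lost outright? None is. C7-N6 drops to a single bond, and C9-C8 drops to a single bond.

Now read the right side, `C[C@@H:8]1[N:4]2C(=O)CC[N:6]2[CH2:7][C@@H:9]1OC(F)(F)F`. The charges are gone, and N4 and N6 are both neutral. This molecule holds two five-membered rings that share the nitrogen-nitrogen bond: the one with the carbonyl group and a new one. C7, the methylene end on the left, is a ring methylene here. C8 and C9 are both stereocentres on this side, each drawn with a definite configuration.

Everything here is at B3LYP-D3(BJ)/def2-SVP in the gas phase, the geometries and harmonic frequencies too; the class is one in which two molecules become one; both reaction energies are differences between the separate, relaxed molecules of the two sides, product side less reactant side. The correction of this step is +4.8 kcal/mol: its reaction energy is -42.5 kcal/mol in electronic energy and -37.7 kcal/mol with zero-point energy. Every vibration keeps some energy even at absolute zero, its zero-point energy; one molecule made from two has more vibrations than the two had together. Over 22,029 computed steps of every class in which two molecules become one (up to 28 non-hydrogen atoms), around a median of +4.5 kcal/mol, four in five of the corrections lie from +3.4 kcal/mol to +5.6 kcal/mol; so a step of no known class is estimated by its electronic reaction energy plus 4.5 kcal/mol, with 1.1 kcal/mol as the margin. That margin comes from the classes counted, most of them cycloadditions, and holds less often outside them. The 238 steps counted for this class have their median correction at +4.7 kcal/mol, and four in five of the corrections lie between +4.3 kcal/mol and +5.1 kcal/mol; this step's own correction lies inside that range. The finer rule puts the reaction energy with zero-point energy of a further step of the class at its electronic reaction energy plus 4.7 kcal/mol, margin 0.4 kcal/mol (how far that range reaches from its median); it is the correction's spread that the margin measures: how accurate the reaction energy is at this level is another matter. For this step the coarser estimate is -38.0 kcal/mol, the computed value -37.7 kcal/mol: 0.3 kcal/mol away, inside the coarser rule's margin of 1.1 kcal/mol. The class's rule on this step: -42.5 kcal/mol plus 4.7 kcal/mol gives -37.8 kcal/mol, 0.1 kcal/mol from the computed -37.7 kcal/mol, inside the class's margin of 0.4 kcal/mol; here the class's rule comes nearer.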